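In `CC(=O)[C:3]1=[CH:1][CH:8]=[CH:5][CH2:2][S:4]1>>CC(=O)[C:3](/[CH:1]=[CH:8]\[CH:5]=[CH2:2])=[S:4]`, an acetyl group sits on C3, which is bonded to S4 in the ring and doubly bonded to C1. The other neighbour of S4 is C2, a methylene carbon with two hydrogens that is also bonded to C5.

As drawn, from left to right, this step is a six-electron ring opening of a 2H-thiopyran, in which the bond from sulfur to the saturated ring carbon breaks, to an open-chain thiocarbonyl compound with a cis middle double bond.

Which atoms make up the ring as drawn? Six: S4, C3, C1, C8, C5 and C2, with a second double bond between C8 and C5.

Which bond goes? S4-C2 breaks, leaving S4 bonded to C3 alone.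

What is new in the open chain? S4-C3 rises to a double bond, giving a thiocarbonyl group at C3 beside the acetyl group. C2-C5 rises to a double bond, with C2 now a methylene end. C8-C1 rises to a double bond. C5-C8 drops to a single bond, and C1-C3 drops to a single bond.

Geometries from B3LYP-D3(BJ)/def2-SVP; on them electronic energies in the gas phase, barriers from the reactant at its lowest located minimum.

Between B3LYP-D3(BJ)/def2-SVP and ωB97M-V/def2-TZVP this step's barrier moves by +7.2 kcal/mol: from 25.5 kcal/mol to 32.7 kcal/mol.

Computed alike, 290 steps of its class show a median move of +8.0 kcal/mol; eight of ten of those steps lie between +7.2 kcal/mol and +8.5 kcal/mol: this step lies at the lower edge of that span.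

The ωB97M-V/def2-TZVP barrier of a next step computed alike is estimated from its B3LYP-D3(BJ)/def2-SVP barrier by adding the class's median, and 0.8 kcal/mol is the allowance: it held in eight of ten or more of these steps.

If nothing is added, this step's barrier at B3LYP-D3(BJ)/def2-SVP is 7.2 kcal/mol off the one at ωB97M-V/def2-TZVP; with the median added the sum reads 33.5 kcal/mol and misses by 0.8 kcal/mol: within the allowance.

This step belongs to the 290 steps counted.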